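`C[N-:8][N+:7]#[C:5]C(F)(F)F.O=C(C(F)(F)F)[CH:3]=[CH2:4]`

Five atoms make up the ring in which the bonds change at the transition state, C5, N7, N8, C4 and C3, and the reaction as drawn is `C[N-:8][N+:7]#[C:5]C(F)(F)F.O=C(C(F)(F)F)[CH:3]=[CH2:4]>>C[N:8]1[N:7]=[C:5](C(F)(F)F)[C@H:3](C(=O)C(F)(F)F)[CH2:4]1`. Take the first partner, `C[N-:8][N+:7]#[C:5]C(F)(F)F`, atom by atom. It is a short open chain: a methyl group on N8, then N7, then C5, which carries a trifluoromethyl group. N8 bears the formal negative charge, N7 bears the formal positive charge, and N7 is drawn with a triple bond to C5. The other partner, `[CH2:4]=[CH:3]C(=O)C(F)(F)F`, is a small ketone with a trifluoromethyl group on one side of the carbonyl and a vinyl group on the other. C3 is the vinyl carbon bonded to the carbonyl carbon, and C4 is the terminal methylene carbon.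

Now lay the two partners next to each other and read the product, `C[N:8]1[CH2:4][C@@H:3](C(=O)C(F)(F)F)[C:5](C(F)(F)F)=[N:7]1`. C5 is bonded to C3, and N8 is bonded to C4. Those are the two new bonds: C5-C3 forms and N8-C4 forms in the same step. The product is a five-membered ring holding N7 and N8 side by side. C5-N7 drops from a triple to a double bond, and C3-C4 drops to a single bond. N8-N7 is drawn as a single bond on both sides. The formal charges are gone in the product. The methyl group stays on N8, the trifluoromethyl group stays on C5, and the trifluoroacetyl group stays on C3, which now carries one hydrogen and is a stereocentre. At the saddle point, the ketone's carbonyl group is s-trans to the reacting C3-C4 double bond. How high is the barrier for this step?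

Energies are electronic, at B3LYP-D3(BJ)/def2-SVP; the barrier is counted from the complex of the two partners; each number in a solvent rests on single points at the gas-phase geometries and is set against the gas phase; 0.5 kcal/mol or less counts as about the same. The calculation gives this step a barrier of 4.7 kcal/mol in the gas phase. For acetonitrile, the conductor-like model raises the barrier by 0.1 kcal/mol; SMD raises it by 0.4 kcal/mol: both count as about the same as in the gas phase. For toluene, the conductor-like model raises the barrier by 0.1 kcal/mol; SMD raises it by 0.3 kcal/mol: both count as about the same as in the gas phase. In the conductor-like model the barrier comes out about the same in acetonitrile and in toluene: 0.0 kcal/mol apart. The charges are IAO charges. The labelled atoms are N8, N7 and C5 of the open chain and C3 and C4 of the vinyl group; at them C5-C3 and N8-C4 form, C5-N7 drops to a double bond and C3-C4 drops to a single bond. At the transition state the labelled atoms bear 0.14 e less charge, signs aside, than at the reactant end of the path. Of every 100 steps computed alike whose labelled atoms bear over 0.10 e less charge, signs aside, at the transition state, acetonitrile in the conductor-like model lowers the barrier in 31, leaves it about the same in 36 and raises it in 33: this step is one of the 36 with about the same barrier; in SMD acetonitrile leaves this step's barrier about the same.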